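`C[CH2:4][C:7](C)(C[C:6](N)=[O:3])[OH:1]`

On C7 of the starting molecule sit a hydroxyl group, O1-H1, a methyl group and an ethyl group attached through its methylene carbon C4, and one methylene carbon away stands C6, the carbon of a primary amide, with its amino group and its double bond to O3: `C[CH2:4][C:7](C)(C[C:6](N)=[O:3])[OH:1]>>C[CH2:4][C:6](N)(C[C:7](C)=[O:1])[OH:3]`. The steps classed with this one are steps that start from one molecule, taken from two public data sets and computed anew; they share one pattern of bonds with it: a carbon-carbon bond forms, a hydrogen-oxygen bond forms, a carbon-carbon bond breaks, a hydrogen-oxygen bond breaks, a carbon-oxygen single bond becomes a double bond and a carbon-oxygen double bond becomes a single bond. For the class it counts which bonds change and which of them share an atom, nothing else in the molecule; no member has more than 10 non-hydrogen atoms. Reactant and product are neutral open-chain isomers. The ethyl group changes carbons in this step: C7-C4 breaks and C4-C6 forms. The hydrogen H1 changes oxygens in the same step: O1-H1 breaks and O3-H1 forms. C7-O1 rises to a double bond, and C6-O3 drops to a single bond. At the saddle point the reacting atoms C4, C6, O3, H1, O1 and C7 form a ring of six atoms. The product is a methyl ketone with its carbonyl at C7. C6 now bears the ethyl group and a new hydroxyl group beside its amino group, which puts nitrogen and oxygen on one carbon. Both barriers are electronic energies in the gas phase, counted from the minimum at the reactant end of the path, on geometries from B3LYP-D3(BJ)/def2-SVP. At M06-2X/def2-TZVP this step's barrier is 77.6 kcal/mol, at ωB97M-V/def2-TZVP 77.5 kcal/mol: a move by -0.1 kcal/mol. For that change the class's median is +0.4 kcal/mol over 178 steps computed alike; eight of ten lie between -0.5 kcal/mol and +2.2 kcal/mol; this step lies inside that span. In the median the class hardly moves, by +0.4 kcal/mol: what matters is the allowance; what carries over to a next step computed alike is the barrier at M06-2X/def2-TZVP plus the class's median, with an allowance of 1.8 kcal/mol, as an estimate of the barrier at ωB97M-V/def2-TZVP: eight of ten or more of the counted steps lay inside. Left as it stands, this step's 77.6 kcal/mol at M06-2X/def2-TZVP lies 0.1 kcal/mol from its barrier at ωB97M-V/def2-TZVP; the class's median added gives a sum of 78.0 kcal/mol, 0.5 kcal/mol away: within the allowance; for this one step adding the median widens the miss. This step is one of the 178 steps counted.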